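Looking at `C[C:8](=O)[OH:7]` and `C[CH:3]=[CH2:4]` on the board, the forecaster thought at once of a four-centre exchange and expected it to be costly. Let us retell that reasoning before we bring in any number.

What the drawings say is plain enough. C8-C4 forms, O7-C3 forms, and C8-O7 breaks. C3-C4 is drawn double in propene and single in `C[C:8](=O)[CH2:4][C@H:3](C)[OH:7]`. The four reacting atoms C8, O7, C3 and C4 make a ring of four at the transition state.

The forecaster reasoned that a ring of four would give the orbitals poor overlap. It reasoned that the alkene pi bond and the acyl carbon-oxygen bond would have to give way in one and the same event. The forecaster judged the hydroxyl group a poor leaving group, and it thought the acyl carbon would gain little from meeting an unactivated alkene. The forecaster argued that the methyl group on the internal alkene carbon should polarise the alkene only weakly, with no proton transfer and no catalyst to help. From all this it expected a very high barrier. On geometry, the forecaster pictured the new carbon-carbon contact as still long at the saddle point, and it expected the new oxygen-carbon contact to be the shorter of the two. The forecaster assumed that the reorganisation would have to be spent before the new bonds take hold, so it expected a central transition state.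

Now we turn to what the calculation gives, geometry to begin with. The saddle point shows C8-C4 at 1.83 Å and O7-C3 at 2.02 Å and C8-O7 at 1.67 Å at the transition state. The guess that O7-C3 would be the shorter of the two new contacts does not hold. For the language we use next, by bond order is meant the Wiberg bond order in the IAO basis, by charge the IAO charge, at B3LYP-D3(BJ)/def2-SVP on the data set's geometries. On the two new bonds, the bond order of O7-C3 at the transition state, 0.32, is smaller than that of C8-C4, 0.56. In terms of each bond's share of its change, C8-C4 has made 57% of its change in bond order at the transition state, and O7-C3 has made 34% of its change in bond order. For the acyl carbon-oxygen bond, C8-O7 has made 45% of its change in bond order. Over the whole set, on average the three forming and breaking bonds stand at 45% of their change in bond order. The alkene bond is described by a bond order of 1.30 for C3-C4. The charges on the two alkene carbons come out as 0.10 e on C3 and -0.36 e on C4.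

Next we ask how high the saddle point stands, and for that we need a convention: barriers are counted from the separate reactants, each as the data set optimised it on its own; unless something else is named they are given in electronic energy, in the gas phase, at B3LYP-D3/TZVP. Bond orders and charges are ours, at B3LYP-D3(BJ)/def2-SVP on the geometries of the RGD1 data set; the energies are that set's own, at B3LYP-D3/TZVP; the set assigned the saddle point to this reaction with a trained classifier, and it reports no path followed from it at a DFT level. The calculation gives a 50.9 kcal/mol barrier in electronic energy at B3LYP-D3/TZVP in the gas phase (above the separate reactants, each as the data set optimised it on its own). Between the two sides it gives a -12.0 kcal/mol reaction energy in electronic energy at B3LYP-D3/TZVP in the gas phase (between the molecules of the two sides, each as the data set optimised it on its own). For the way back it gives a 62.9 kcal/mol reverse barrier in electronic energy at B3LYP-D3/TZVP in the gas phase (above the product as the data set optimised it on its own).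

We can now go through the items one by one. On the barrier: the blind forecast of 65.0 kcal/mol for the barrier in electronic energy at B3LYP-D3/TZVP in the gas phase (above the separate reactants, each as the data set optimised it on its own) came out 14.1 kcal/mol too high. On the carbon-carbon distance: the blind forecast of 2.20 Å for C8-C4 at the transition state came out 0.37 Å too long. On the oxygen-carbon distance: the forecast of 2.00 Å for O7-C3 came out 0.02 Å too short, which counts as a hit. On the position of the saddle point: the blind forecast that the transition state would be central holds: the saddle point is central. A second calculation, at the more reliable ωB97M-V/def2-TZVP//B3LYP-D3(BJ)/def2-SVP and with each molecule at its lowest located minimum, gives this step a forward barrier of 59.9 kcal/mol.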